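Look at the reactant with me before any energy comes in: `[H]/N=[CH:8]\[C:2](=[O:6])/[C:5](C)=[CH:1]/N`. What sits where? At the centre you have the carbonyl carbon C2, double-bonded to O6. On one side C2 carries C8, the carbon of an imine group whose nitrogen bears a hydrogen. On the other side C2 carries C5, which holds a methyl group and is double-bonded to C1. And C1 bears an amino group.

Now the product: `[H]/N=[CH:8]\[CH:1](N)[C:5](C)=[C:2]=[O:6]`. What has happened to the imine carbon? It has left the carbonyl carbon and arrived at the carbon with the amino group. In labels: C2-C8 breaks and C8-C1 forms. C5-C1 drops to a single bond, and C2-C5 rises to a double bond. C2 ends up double-bonded on both sides, to C5 and to O6, and C1 now holds four single bonds. The whole imine group has walked across the three-carbon chain from C2 over C5 to C1.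

What does the saddle point look like? Four of the five labelled atoms form a ring there, and one bond that changes only in its computed order, C2-O6, lies outside that ring.

Here is what remains open for you. How high is the barrier for this migration, and how does the number differ when these optimised structures are evaluated at other levels? For that you need the convention: the level is B3LYP-D3(BJ)/def2-SVP in the gas phase and the energies are given in electronic energy, unless something else is named; a barrier is counted from the minimum at the reactant end of the path.

We take the levels one after another, starting with the geometry's own. In this case the barrier in electronic energy above the minimum at the reactant end of the path in the gas phase, always with the saddle point and the minima on both sides as optimised at B3LYP-D3(BJ)/def2-SVP, comes to 65.3 kcal/mol at B3LYP-D3(BJ)/def2-SVP, 65.4 kcal/mol at B3LYP/def2-SVP, 68.7 kcal/mol at M06-2X/def2-TZVP and 67.9 kcal/mol at ωB97M-V/def2-TZVP.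

And the energy between the two minima? On the geometry's own level the step shows a reaction energy of 16.6 kcal/mol in electronic energy between the minima at the two ends of the path at B3LYP-D3(BJ)/def2-SVP in the gas phase. Next you get a reaction energy of 16.7 kcal/mol in electronic energy between the minima at the two ends of the path at B3LYP/def2-SVP//B3LYP-D3(BJ)/def2-SVP in the gas phase. Then comes a reaction energy of 13.6 kcal/mol in electronic energy between the minima at the two ends of the path at M06-2X/def2-TZVP//B3LYP-D3(BJ)/def2-SVP in the gas phase. The fourth value is a reaction energy of 13.3 kcal/mol in electronic energy between the minima at the two ends of the path at ωB97M-V/def2-TZVP//B3LYP-D3(BJ)/def2-SVP in the gas phase.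

Now the shifts, in the same order. What does the dispersion term do? Here at B3LYP-D3(BJ)/def2-SVP, in electronic energy, the D3(BJ) dispersion term moves the barrier, counted from the minimum at the reactant end of the path, by 0.0 kcal/mol, which counts as about the same. For the next level, in electronic energy in the gas phase, the change from B3LYP-D3(BJ)/def2-SVP to M06-2X/def2-TZVP//B3LYP-D3(BJ)/def2-SVP raises the barrier, counted from the minimum at the reactant end of the path, by 3.3 kcal/mol. And for the remaining one, in electronic energy in the gas phase, the change from B3LYP-D3(BJ)/def2-SVP to ωB97M-V/def2-TZVP//B3LYP-D3(BJ)/def2-SVP raises the barrier, counted from the minimum at the reactant end of the path, by 2.6 kcal/mol.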